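`C=[C:9](C)[N:7](C)C.N[CH2:5]N`

What does it take to make C5-C9 and H5-N7 and to break C5-H5 and N7-C9 in `C=[C:9](C)[N:7](C)C.N[CH2:5]N>>C=[C:9](C)[CH:5](N)N.C[NH:7]C`?

Sorted by what happens to the bonds, this step stands with steps that start from two molecules, from a public data set, recomputed at one level, in which likewise a carbon-carbon bond forms, a hydrogen-nitrogen bond forms, a carbon-hydrogen bond breaks and a carbon-nitrogen bond breaks. The class takes in which changing bonds share an atom and leaves out all else in a structure; in size the members go up to 10 non-hydrogen atoms.

Start with the two molecules as drawn. The one on the left is an enamine on a three-carbon chain: C9 carries a methylene end through a double bond, a methyl group and N7, and N7 carries two methyl groups besides C9, with no hydrogen on it. The other molecule is methanediamine: C5 carries two amino groups and two hydrogens, and one of those hydrogens is H5. Two reacting atoms lie in each molecule, and each pair is joined by a bond that breaks: N7-C9 in the enamine, C5-H5 in the diamine. The bonds that form run between the molecules, C5-C9 from the diamine's carbon to the enamine's substituted alkene carbon, and H5-N7 from the diamine's hydrogen to the enamine's nitrogen. At the saddle point the reacting atoms form a ring of four atoms: C5, H5, N7 and C9. New in the products are those two bonds: C9 now bears C5 where it bore N7, C5 bears C9, both amino groups and one hydrogen, and N7 stands in dimethylamine, bearing the former H5 and its two methyl groups.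

B3LYP-D3(BJ)/def2-SVP for energies, geometries and harmonic frequencies alike, ideal gases at 298.15 K and 1 atm each; in this class two molecules meet at the saddle point, and barriers count from the separated molecules. To the electronic barrier are added the changes in zero-point energy and thermal enthalpy and the entropy term, which is minus the temperature times the change in entropy. +10.9 kcal/mol: that is the correction of this step, whose barrier is 73.7 kcal/mol in electronic energy and 84.6 kcal/mol in free energy. Taken alone the entropy term amounts to +12.9 kcal/mol; joining two freely moving molecules into one unit at the saddle point trades translation and rotation for vibration. +9.7 kcal/mol is the median correction over 130 of the class's steps, and +8.3 kcal/mol to +11.2 kcal/mol holds four in five of them; the step told here lies inside that range. With 9.7 kcal/mol added, the electronic barrier met the barrier in free energy within 1.5 kcal/mol in at least four of five counted steps; the same serves for a further step of the class. Tried on this step: 73.7 kcal/mol and 9.7 kcal/mol add up to 83.4 kcal/mol; the calculation gives 84.6 kcal/mol: 1.2 kcal/mol off, inside the margin.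

How often such an estimate holds was counted on some computed cases of the class; for further cases it may hold less often.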